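In `CCC(=O)[C:9](=[O:7])[CH:10]=[C:2]=[O:8]`, the ketene unit runs from C10 through C2 to O8, and C10 bears one hydrogen. Next to that unit stands C9, the ketone carbon whose oxygen is O7, and a propanoyl group sits on C9. In `C[C:5](C(F)(F)F)=[O:4]`, the carbonyl carbon C5 is double-bonded to O4 and carries a methyl group and a trifluoromethyl group. These two molecules stand on the left of the step, and one molecule stands on the right: `CCC(=O)[C:9]1=[CH:10][C:2](=[O:8])[O:4][C@:5](C)(C(F)(F)F)[O:7]1`. As drawn, from left to right, this step is a [4+2] cycloaddition of an alpha-oxoketene with a carbonyl compound to a 1,3-dioxin-4-one. Two bonds are new on the product side. O7-C5 forms between the ketone oxygen of the oxoketene and the carbonyl carbon of its partner. C2-O4 forms between the central ketene carbon and the oxygen of that same carbonyl group. No bond breaks as drawn; what is gone is the second bond of three double bonds. C5-O4 drops to a single bond, O7-C9 drops to a single bond, and C10-C2 drops to a single bond. C9-C10, single in the oxoketene, rises to a double bond. The product holds one ring of six atoms, two of them oxygen. C2 becomes the carbonyl carbon of a cyclic ester, with O4 as its ring oxygen. The propanoyl group now stands on C9, a ring carbon of the new double bond. C5 now bears O4 and O7 beside its methyl and trifluoromethyl groups, and it is drawn as a stereocentre of one configuration. Each reaction energy is the difference between the separate, relaxed molecules of the two sides: what the product side has, less what the reactant side has; the geometries, the harmonic frequencies and the energies all come from one level, B3LYP-D3(BJ)/def2-SVP in the gas phase; the class is one in which two molecules become one; each species counts as an ideal gas at 1 atm, 298.15 K. This step's reaction energy is -27.8 kcal/mol in electronic energy and -8.6 kcal/mol in free energy: a correction of +19.2 kcal/mol. By itself the entropy term is +16.1 kcal/mol: of two molecules' translation and rotation only one molecule's is left in the product; the rest of the correction, +3.1 kcal/mol, is zero-point energy and thermal enthalpy. Taking every class together, over 22,021 computed steps in which two molecules become one, none larger than 28 non-hydrogen atoms, the corrections have their median at +18.1 kcal/mol; +16.1 kcal/mol to +19.7 kcal/mol holds four in five; for a step whose class is not counted, that gives: electronic reaction energy plus 18.1 kcal/mol, margin 2.0 kcal/mol. That margin comes from the classes counted, most of them cycloadditions, and does not hold for every class: many steps that join two molecules add only about 15 kcal/mol. +19.7 kcal/mol is the median correction of 473 counted steps of this one class; four in five of them lie from +18.8 kcal/mol to +20.5 kcal/mol; this step's own correction lies inside that range. The class's rule gives a further step's reaction energy in free energy as its electronic reaction energy plus 19.7 kcal/mol, give or take 0.9 kcal/mol, as far as that range reaches from the median; it is the correction's spread that the margin measures: how accurate the reaction energy is at this level is another matter. The coarser rule, worked on this step, gives -9.7 kcal/mol where the calculation has -8.6 kcal/mol: 1.1 kcal/mol apart, inside the coarser rule's margin of 2.0 kcal/mol. By the class's rule the estimate is -27.8 kcal/mol plus 19.7 kcal/mol, or -8.1 kcal/mol: a gap of 0.5 kcal/mol to the computed -8.6 kcal/mol, inside that rule's margin of 0.9 kcal/mol; here the class's rule comes nearer.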